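Bonds to make and break, in `C/[N+:4]([O-:1])=[CH:9]/c1ccccc1Cl.FC(F)[C:2]#[CH:7]>>C[N:4]1[O:1][CH:7]=[C:2](C(F)F)[C@@H:9]1c1ccccc1Cl`: C9-C2 forms and O1-C7 forms. No atom pair loses its link as drawn. C9-N4 drops to a single bond. C2-C7 is triple on the left and double on the right. As drawn, from left to right, this step is a 1,3-dipolar cycloaddition of a nitrone to an alkyne.

I read the partners now. N4 carries a methyl group, O1 and C9. C9 carries a hydrogen and the chlorophenyl ring. N4 has a formal positive charge and O1 a formal negative charge. In the other partner, C7 is the terminal carbon with its hydrogen, and C2 carries the difluoromethyl group. So C9 attaches to the carbon with the difluoromethyl group, and O1 attaches to the terminal carbon. I walk round the product: N4, O1, C7, C2, C9, back to N4. That is a five-membered ring, and both formal charges are gone.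

At the saddle point the reacting atoms form a ring of five atoms. I take that saddle point and the minima on both sides as optimised at B3LYP-D3(BJ)/def2-SVP in gas phase. Each other level is a single point on those geometries. What does a change of level do to this barrier? Which way does each shift go, and by how much? What height does each level give?

Before any energy I fix the convention: unless the sentence names something else, read every energy as electronic energy at B3LYP-D3(BJ)/def2-SVP in the gas phase and every barrier as measured from the separated molecules.

I take the shifts in order of the names, beginning with the name nearest to the geometry's own level. Set against B3LYP-D3(BJ)/def2-SVP, B3LYP/6-31G(d)//B3LYP-D3(BJ)/def2-SVP raises the barrier, counted from the separated molecules, by 9.2 kcal/mol; both barriers are in electronic energy in the gas phase. Now the first of the two remaining names. Set against B3LYP-D3(BJ)/def2-SVP, ωB97M-V/def2-TZVP//B3LYP-D3(BJ)/def2-SVP raises the barrier, counted from the separated molecules, by 4.5 kcal/mol; both barriers are in electronic energy in the gas phase. Then the last one. Set against B3LYP-D3(BJ)/def2-SVP, ωB97X-D/def2-TZVP//B3LYP-D3(BJ)/def2-SVP raises the barrier, counted from the separated molecules, by 7.9 kcal/mol; both barriers are in electronic energy in the gas phase.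

With the shifts settled, I turn to the heights themselves, in the same order. I start from the geometry's own level, where the calculation has a barrier of 5.8 kcal/mol in electronic energy above the separated molecules at B3LYP-D3(BJ)/def2-SVP in the gas phase. Next in my order stands a barrier of 15.0 kcal/mol in electronic energy above the separated molecules at B3LYP/6-31G(d)//B3LYP-D3(BJ)/def2-SVP in the gas phase. Then comes a barrier of 10.3 kcal/mol in electronic energy above the separated molecules at ωB97M-V/def2-TZVP//B3LYP-D3(BJ)/def2-SVP in the gas phase. The last name carries a barrier of 13.7 kcal/mol in electronic energy above the separated molecules at ωB97X-D/def2-TZVP//B3LYP-D3(BJ)/def2-SVP in the gas phase.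

I still owe the other end of the path. What does the product side come to, level by level? I keep the same order. The geometry's own level has a reaction energy that comes to -51.2 kcal/mol in electronic energy between the separate, relaxed molecules of the two sides at B3LYP-D3(BJ)/def2-SVP in the gas phase. Next stands a reaction energy that comes to -43.4 kcal/mol in electronic energy between the separate, relaxed molecules of the two sides at B3LYP/6-31G(d)//B3LYP-D3(BJ)/def2-SVP in the gas phase. Then comes a reaction energy that comes to -52.1 kcal/mol in electronic energy between the separate, relaxed molecules of the two sides at ωB97M-V/def2-TZVP//B3LYP-D3(BJ)/def2-SVP in the gas phase. I close the list with a reaction energy that comes to -49.1 kcal/mol in electronic energy between the separate, relaxed molecules of the two sides at ωB97X-D/def2-TZVP//B3LYP-D3(BJ)/def2-SVP in the gas phase.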